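How close can somebody get to this step from the structures alone?

Let us go through it slowly, beginning with what the forecaster had in hand. The forecaster could see the two structures, the bonds that change, the level, the medium and what was asked, and could see no number of the calculation. Partner A is `O=[C:8]=[CH:7]Br`, which bears C7 and C8, and partner B is `CC(C)[CH:6]=[O:9]`, which bears C6 and O9. In partner A, C7 carries the bromine and C8 is the central atom of the cumulated chain, double-bonded to C7 and to an oxygen. In partner B, C6 is the aldehyde carbon with the isopropyl group on it, and O9 is its oxygen. Two bonds form, C7-C6 and C8-O9. C7-C8 and C6-O9 each drop to a single bond. The product is drawn with a four-membered ring that holds one oxygen.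

Now follow the reasoning made from those drawings. The forecaster reasoned that the lone pair of O9 would act as the nucleophile and that C8 would be the strongly electrophilic site. It thought that C6 would be a poor nucleophile, and it reasoned, mistakenly, that C7 would turn electrophilic only once O9 had begun to donate; in fact that donation makes C7 enolate-like and nucleophilic, and C6 is the electrophile of that pair. The forecaster expected C8-O9 to stand close to its final length at the saddle point, and it expected C7-C6 to stay long. It expected the bromine on C7 to pull electron density out of the cumulated system, which should make C8 more electrophilic. The forecaster reasoned that partner A would have to bend out of linearity and that a ring of four atoms would have to close. It expected these two costs to outweigh the help from the bromine. The forecaster concluded that the saddle point would lie roughly midway between reactants and product, and it judged that position central.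

Now to the calculation, with structure before energy. The optimised saddle point has a single imaginary frequency of 352i cm-1, and the path has a single stage.

Take the carbon-carbon bond, for which the calculation has C7-C6 at 1.54 Å at the product end of the path and C7-C6 at 2.39 Å at the transition state. The forecast of 2.35 Å for C7-C6 was 0.04 Å too short, which counts as a hit. Its carbon-oxygen partner in the ring shows C8-O9 at 1.37 Å at the product end of the path and C8-O9 at 1.72 Å at the transition state. On this second contact, the forecast of 1.85 Å for C8-O9 was 0.13 Å too long, which counts as a hit. Even so, C8-O9 is longer at the saddle point than suggested by the qualitative guess that it would stand close to its final length.

The next question is where the saddle point lies on the path, and the tools for that are bond orders and charges. Bond orders are Wiberg bond orders in the IAO basis and charges are IAO charges, at B3LYP-D3(BJ)/def2-SVP. The forming bonds carry a C7-C6 bond order of 0.27 at the transition state and a C8-O9 bond order of 0.49. The two drawn double bonds that take part stand at a C7-C8 bond order of 1.37 and a C6-O9 bond order of 1.44. C7-C6 has covered 27% of the way to its product bond order, and C8-O9 has covered 44% of the way to its product bond order. The two forming bonds have made 36% of their change in bond order on average. The blind forecast that the transition state would be central does not hold: the saddle point is early.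

Look next at what passes between the two molecules. Here partner B has given up 0.11 e of charge at the transition state, and partner A has taken up 0.11 e of charge at the transition state. Among the frontier orbitals, the gap from the HOMO of partner A to the LUMO of partner B at B3LYP-D3(BJ)/def2-SVP, 5.8 eV, is larger than the gap from the HOMO of partner B to the LUMO of partner A at B3LYP-D3(BJ)/def2-SVP, 4.6 eV.

That leaves the energy, and we need to fix our convention for it. Energies are given in electronic energy at ωB97M-V/def2-TZVP//B3LYP-D3(BJ)/def2-SVP in the gas phase, unless something else is named, and a barrier is counted from the complex of the two partners. From one end of the path to the other, the calculation has a -32.7 kcal/mol reaction energy in electronic energy between the minima at the two ends of the path at ωB97M-V/def2-TZVP//B3LYP-D3(BJ)/def2-SVP in the gas phase. For the saddle point taken apart into its two partners, the 20.2 kcal/mol of electronic energy to distort partner A, the 6.4 kcal/mol of electronic energy to distort partner B and the electronic interaction energy of -12.5 kcal/mol between them add up to the barrier of 14.1 kcal/mol in electronic energy above the separated molecules at B3LYP-D3(BJ)/def2-SVP in the gas phase. The same saddle point also comes with a barrier of 20.4 kcal/mol in electronic energy above the complex of the two partners at B3LYP-D3(BJ)/def2-SVP in the gas phase. Keep basis-set superposition in mind: with a double-zeta basis, partners that sit close use each other's basis functions, so the complex and the saddle point both come out a few kcal/mol too low relative to the separated molecules. Going from the gas phase to the SMD (solvation model based on density) continuum model of acetonitrile at B3LYP-D3(BJ)/def2-SVP, in electronic energy, lowers the barrier, counted from the separated molecules, by 2.0 kcal/mol. Going from the gas phase to the SMD (solvation model based on density) continuum model of toluene at B3LYP-D3(BJ)/def2-SVP, in electronic energy, moves the barrier, counted from the separated molecules, by 0.9 kcal/mol, which counts as about the same. Last comes a barrier of 22.6 kcal/mol in electronic energy above the complex of the two partners at ωB97M-V/def2-TZVP//B3LYP-D3(BJ)/def2-SVP in the gas phase. The blind forecast of 28.0 kcal/mol for the barrier in electronic energy above the complex of the two partners at ωB97M-V/def2-TZVP//B3LYP-D3(BJ)/def2-SVP in the gas phase was 5.4 kcal/mol too high.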